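Let us start with what the forecaster could see, and what not. It had the drawn structures, the list of bonds that change and the question; it had no number of any kind. You are in the same position for a moment, so look at `O=[CH:5]C[CH2:7][CH:2]=[O:8]>>[H][H].O=[C:5]1C[CH:7]=[CH:2][O:8]1`.

What do the structures tell you? The reactant `O=[CH:5]C[CH2:7][CH:2]=[O:8]` is a chain of four carbons with an aldehyde group at each end. H5 is the hydrogen on the aldehyde carbon C5, and H7 stands on C7, the carbon next to the other aldehyde carbon, C2. C5-H5 breaks and C7-H7 breaks. H7-H5 forms, and that gives the hydrogen molecule `[H][H]`. O8-C5 forms, so a ring of five atoms closes, and you arrive at `O=[C:5]1C[CH:7]=[CH:2][O:8]1`. In the drawing O8-C2 drops to a single bond and C2-C7 rises to a double bond. The reacting atoms make up a ring of six.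

How did the forecaster get from there to a barrier? The forecaster reasoned that two strong bonds from carbon to hydrogen would have to give way in one cyclic array. It thought that only the new hydrogen molecule and a rather weak bond from carbon to oxygen would pay for them. It expected the need to bring O8 within reach of C5 to add to the cost. The barrier should therefore lie well above usual pericyclic values.

And the geometry? The forecaster pictured the usual look of a loss of molecular hydrogen. It expected the two hydrogens to be almost joined, with a distance only slightly beyond that of the free molecule. The bond from C5 to H5 should be heavily stretched, and the forecaster thought that the ring bond would be largely made as well. From this it concluded that the transition state would be late.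

Now to the calculation. Where do the four bonds stand at the saddle point? The calculation gives H7-H5 at 0.97 Å and O8-C5 at 1.88 Å and C5-H5 at 1.51 Å and C7-H7 at 1.58 Å at the transition state. For scale, it gives a C5-H5 distance of 1.12 Å at the reactant end of the path and an H7-H5 distance of 0.76 Å at the product end of the path. To say how far each bond has come you need a convention: by bond order is meant the Wiberg bond order in the IAO basis, by charge the IAO charge, at B3LYP-D3(BJ)/def2-SVP. On that scale the calculation finds that H7-H5 has covered 47% of the way to its product bond order at the transition state, and that C5-H5 has covered 58% of the way to its product bond order. For the whole set, on average the four forming and breaking bonds stand at 52% of their change in bond order. As for the course of the reaction, the path has a single stage.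

How high is the climb? One convention again: the level is M06-2X/def2-TZVP//B3LYP-D3(BJ)/def2-SVP in the gas phase and the energies are given in electronic energy, unless something else is named; a barrier is counted from the minimum at the reactant end of the path. The calculation gives a barrier of 67.3 kcal/mol in electronic energy above the minimum at the reactant end of the path at M06-2X/def2-TZVP//B3LYP-D3(BJ)/def2-SVP in the gas phase. Across the methods, on this one geometry the barrier in electronic energy above the minimum at the reactant end of the path in the gas phase comes to 60.6 kcal/mol at B3LYP-D3(BJ)/def2-SVP, 65.6 kcal/mol at ωB97M-V/def2-TZVP and 67.3 kcal/mol at M06-2X/def2-TZVP. For the whole step it gives a reaction energy of 10.6 kcal/mol in electronic energy between the minima at the two ends of the path at M06-2X/def2-TZVP//B3LYP-D3(BJ)/def2-SVP in the gas phase.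

Now you can go through the guesses one at a time. On the two hydrogens: the blind forecast of 0.98 Å for H7-H5 at the transition state came out 0.01 Å too long, which counts as a hit. On the aldehyde hydrogen and its carbon: the forecast of 1.55 Å for C5-H5 came out 0.04 Å too long, which counts as a hit. On the place of the saddle point along the path: the blind forecast that the transition state would be late does not hold: this is a central transition state. On the height: the blind forecast of 78.0 kcal/mol for the barrier in electronic energy above the minimum at the reactant end of the path at M06-2X/def2-TZVP//B3LYP-D3(BJ)/def2-SVP in the gas phase came out 10.7 kcal/mol too high.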